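The bonds to be made and broken are named by the atom labels of `C[C:9]#[N+:2][CH-:5][C:6](Cl)=[CH2:4]>>C[C:9]1=[N:2][CH:5]=[C:6](Cl)[CH2:4]1`. One new bond forms, C9-C4, and no bond drawn in the reactant breaks outright; the other changes are changes of bond order along the same chain of atoms. The reactant, `[CH2:4]=[C:6](Cl)[CH-:5][N+:2]#[C:9]C`, is an open chain that runs C9, N2, C5, C6, C4. N2 carries a formal positive charge and C5 a formal negative charge, so the molecule is neutral overall. The product, `CC1=NC=C(Cl)C1`, is a neutral five-membered ring of four carbons and one nitrogen, with two double bonds in the ring and no formal charges. As drawn, from left to right, this step is a 1,5-electrocyclisation of a C-vinyl nitrile ylide.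

Read along the chain, the step goes as follows. C9 and C4 are the two ends of the chain, and the new bond C9-C4 joins them, so a ring closes. C9-N2, a triple bond in the reactant, drops to a double bond. C6-C4, the double bond of the vinyl end, drops to a single bond. C5-C6, a single bond in the reactant, rises to a double bond. C5-N2 is drawn as a single bond on both sides. In the drawn product, the two double bonds of the ring are therefore C9-N2 and C5-C6, and the formal charges on N2 and C5 are gone.

The groups at the reacting atoms stay where they are. C9 bears a methyl group, which is its one substituent on both sides of the arrow. C4 is a methylene end with two hydrogens; in the product it is the ring methylene between C6 and C9. C6 bears a chlorine atom and stands next to both C4 and C5, so the chlorine sits on the carbon at which the double bond changes partner. C5 bears one hydrogen on both sides, and N2 bears no substituent in the product. No hydrogen passes from one atom to another, and the chlorine stays on C6 throughout.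

At B3LYP-D3(BJ)/def2-SVP in the gas phase: electronic energies, counted from the minimum at the reactant end of the path; a bond's progress is the share made of its change in Wiberg bond order between the path's two ends. 13.2 kcal/mol is the barrier, -40.7 kcal/mol the reaction energy. The saddle point in numbers: C9-C4 2.44 Å (bond order 0.32). The forming bond has come 25% of its way at the saddle point; the 66 steps of its class computed alike show a median of 25%, eight of ten between 24% and 25%: this step lies at the upper edge of that span, within a point of its end. Cut in two at their median reaction energy, -42.9 kcal/mol, these steps stand so: the more downhill half has its saddle points at a median of 24%, the other half at 25%: within a point of each other: in this class the two halves do not part; this step is of the less downhill half. Beside two other classes computed alike, from the most downhill on, each with its median reaction energy and the median of how far the bonds have come at its saddle points: this step's class, 66 steps: -42.9 kcal/mol, 25%; a 1,4-shift of a hydrogen from the syn alkyl group of a carbonyl oxide to its end oxygen, 39 steps: -17.0 kcal/mol, 43%; a [2+2] cycloreversion of a beta-lactone to a ketene and a carbonyl compound, 167 steps: +25.3 kcal/mol, 62%. Eight of ten or more of the steps of this step's class keep within one point of its median; allow for as much on a next step of the class. On the same geometries the more reliable ωB97M-V/def2-TZVP gives this step a reaction energy of -49.6 kcal/mol. At ωB97M-V/def2-TZVP the median reaction energy for this step's class would be about -51 kcal/mol in place of -42.9 kcal/mol.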